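Let us put `C[C:7]([O:4][C@H:6](C#N)[CH:9]=[CH2:1])=[CH2:5]` on the board and begin where the forecaster began. The forecaster thought at once of a sigmatropic shift of an allyl vinyl ether. It pictured the six reacting atoms in a chair-like ring. We can read the skeleton off the drawing ourselves. C5, C7 and O4 make up the vinyl ether part. C6, C9 and C1 make up the allyl part. The bond O4-C6 breaks. The bond C5-C1 forms. C7 carries a methyl group, and C6 carries the cyano group. What comes out is the ketone `C[C:7](=[O:4])[CH2:5][CH2:1]/[CH:9]=[CH:6]\C#N`.

Now the two substituents. The forecaster reasoned that the methyl group on C7 would give slight support to positive character on the enol ether side. It reasoned that the cyano group on C6 would stabilise radical or anionic character at the carbon that lets go of oxygen. The forecaster argued that the same group would end up conjugated with the new double bond of the product. From both effects it expected the breaking of the carbon-oxygen bond to run further than the making of the carbon-carbon bond. The forecaster concluded that the barrier should lie under that of an unsubstituted parent ether. For the geometry it expected a partly broken carbon-oxygen bond and a longer carbon-carbon contact still on its way to a bond. The forecaster assumed that the bond orders would be shifted to a like degree on both sides, and that the transition state would therefore be central on the path.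

That is the reasoning from the drawing alone, so we turn to the calculation, geometry to begin with. The reacting atoms form a ring of six atoms in a chair, and the saddle point carries a single imaginary frequency of 446i cm-1. We take the bond to oxygen as our starting point. The optimised reactant has an O4-C6 distance of 1.41 Å at the reactant end of the path, and at the saddle point we find an O4-C6 distance of 1.88 Å at the transition state. On this bond, the forecast of 1.98 Å for O4-C6 came out 0.10 Å too long, which counts as a hit. Across the ring we look at the two carbon termini. There the optimised saddle point shows a C5-C1 distance of 2.44 Å, while the finished bond appears as a C5-C1 distance of 1.54 Å at the product end of the path. The blind forecast of 2.30 Å for C5-C1 at the transition state came out 0.14 Å too short, which counts as a hit.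

What does the motion over the top consist of? In the calculation, O4-C6 makes up 63% of the stretching of the two forming and breaking bonds in the imaginary mode, and C5-C1 makes up 37% of the stretching of the two forming and breaking bonds in the imaginary mode.

Lengths are one measure, and bond orders are another. A word on definitions before we use them: by bond order is meant the Wiberg bond order in the IAO basis, by charge the IAO charge, at B3LYP-D3(BJ)/def2-SVP. The breaking bond keeps an O4-C6 bond order of 0.45 at the transition state, and the forming one has a C5-C1 bond order of 0.27. The four bonds of the frame can be read the same way. On the vinyl ether side we see a C7-O4 bond order of 1.32 and a C5-C7 bond order of 1.53. On the allyl side stand a C6-C9 bond order of 1.28 and a C9-C1 bond order of 1.61. Put as progress, O4-C6 has covered 52% of the way to its product bond order, and C5-C1 has covered 27% of the way to its product bond order. We also note that along the path the bonds change in one stage. For the pair of bonds as a whole, on average the two forming and breaking bonds stand at 39% of their change in bond order at the transition state. As to where the saddle point sits, the blind forecast that the transition state would be central does not hold: this is an early transition state.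

How high is the climb, and where does the path end? Here we need a convention for the energies: the level is ωB97M-V/def2-TZVP//B3LYP-D3(BJ)/def2-SVP in the gas phase and the energies are given in electronic energy, unless something else is named; a barrier is counted from the minimum at the reactant end of the path. The far end of the path comes with a reaction energy in electronic energy between the minima at the two ends of the path at ωB97M-V/def2-TZVP//B3LYP-D3(BJ)/def2-SVP in the gas phase that comes to -27.4 kcal/mol. The choice of functional deserves a look as well, and we begin with the level of the geometry, which gives a barrier of 21.8 kcal/mol in electronic energy above the minimum at the reactant end of the path at B3LYP-D3(BJ)/def2-SVP in the gas phase. Another single-point energy on the same structures yields a barrier of 23.7 kcal/mol in electronic energy above the minimum at the reactant end of the path at PBE0-D3(BJ)/def2-TZVP//B3LYP-D3(BJ)/def2-SVP in the gas phase. Finally, for the climb out of the reactant minimum, we write on the board a barrier of 28.6 kcal/mol in electronic energy above the minimum at the reactant end of the path at ωB97M-V/def2-TZVP//B3LYP-D3(BJ)/def2-SVP in the gas phase. The blind forecast of 25.0 kcal/mol for the barrier in electronic energy above the minimum at the reactant end of the path at ωB97M-V/def2-TZVP//B3LYP-D3(BJ)/def2-SVP in the gas phase came out 3.6 kcal/mol too low.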